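The bonds to make and break can be read straight from this drawing: `C[C:2](/[CH:3]=[CH:9]/C1OCCO1)=[N+:1]=[N-:7]>>C[C:2]1=[CH:3][C@@H:9](C2OCCO2)[N:7]=[N:1]1`. What has to be made? One bond, C9-N7, and no bond is drawn as breaking. What else changes in the drawing? C9-C3 and C2-N1 each drop to a single bond, and C3-C2 rises to a double bond. Now count along the chain from N7 through N1, C2 and C3 to C9: that is five atoms, so joining the two ends closes a five-membered ring. You will see that C2 keeps its methyl group, and C9 keeps the second ring, the one with two oxygens.

The step drawn here, read from left to right, is a 1,5-electrocyclisation of a vinyldiazo compound to a 3H-pyrazole.

The saddle point and the minima on both sides were optimised at B3LYP-D3(BJ)/def2-SVP, and each of the other levels you will meet today is a single point on those structures. So here are your open questions. How high is the saddle point above the reactant? How far does that number differ from level to level? And what does each level give for the energy of the whole step?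

Let us set the convention: unless the sentence names something else, read every energy as electronic energy at B3LYP-D3(BJ)/def2-SVP in the gas phase and every barrier as measured from the reactant at its lowest located minimum. For the climb, the calculation arrives at a 25.5 kcal/mol barrier above the reactant at its lowest located minimum, in electronic energy at B3LYP-D3(BJ)/def2-SVP in the gas phase. The whole step comes with a reaction energy of -7.9 kcal/mol between the reactant and the product, each at its lowest located minimum, in electronic energy at B3LYP-D3(BJ)/def2-SVP in the gas phase.

Next on our list is B3LYP/def2-SVP. What do you get there? You get a 26.8 kcal/mol barrier above the reactant at its lowest located minimum, in electronic energy at B3LYP/def2-SVP//B3LYP-D3(BJ)/def2-SVP in the gas phase. For the whole step, this single point gives a reaction energy of -6.5 kcal/mol between the reactant and the product, each at its lowest located minimum, in electronic energy at B3LYP/def2-SVP//B3LYP-D3(BJ)/def2-SVP in the gas phase. Set against B3LYP-D3(BJ)/def2-SVP, B3LYP/def2-SVP//B3LYP-D3(BJ)/def2-SVP raises the barrier, counted from the reactant at its lowest located minimum, by 1.3 kcal/mol; both barriers are in electronic energy in the gas phase.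

Now keep that functional and change the basis set, which brings you to B3LYP/6-31G(d). The climb now comes out as a 24.9 kcal/mol barrier above the reactant at its lowest located minimum, in electronic energy at B3LYP/6-31G(d)//B3LYP-D3(BJ)/def2-SVP in the gas phase. The whole step carries a reaction energy of -9.2 kcal/mol between the reactant and the product, each at its lowest located minimum, in electronic energy at B3LYP/6-31G(d)//B3LYP-D3(BJ)/def2-SVP in the gas phase. Set against B3LYP-D3(BJ)/def2-SVP, B3LYP/6-31G(d)//B3LYP-D3(BJ)/def2-SVP moves the barrier, counted from the reactant at its lowest located minimum, by 0.6 kcal/mol: the two values count as about the same; both barriers are in electronic energy in the gas phase.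

Then return to the basis set we began with and take another functional, ωB97X-D/def2-SVP. What does this one say? It gives a 26.8 kcal/mol barrier above the reactant at its lowest located minimum, in electronic energy at ωB97X-D/def2-SVP//B3LYP-D3(BJ)/def2-SVP in the gas phase. For the whole step you read a reaction energy of -13.4 kcal/mol between the reactant and the product, each at its lowest located minimum, in electronic energy at ωB97X-D/def2-SVP//B3LYP-D3(BJ)/def2-SVP in the gas phase. Set against B3LYP-D3(BJ)/def2-SVP, ωB97X-D/def2-SVP//B3LYP-D3(BJ)/def2-SVP raises the barrier, counted from the reactant at its lowest located minimum, by 1.3 kcal/mol; both barriers are in electronic energy in the gas phase.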